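`[H]/N=N\[CH:1]([OH:3])[CH2:7]C`

A hydroxyl group, a diazenyl group and an ethyl group all sit on one carbon, C1, in the reactant of `[H]/N=N\[CH:1]([OH:3])[CH2:7]C>>C[CH3:7].[H]/N=N\[CH:1]=[O:3]`. Sorted by what happens to the bonds, this step stands with steps that start from one molecule, from two public data sets, recomputed at one level, in which likewise a carbon-hydrogen bond forms, a carbon-carbon bond breaks, a hydrogen-oxygen bond breaks and a carbon-oxygen single bond becomes a double bond. Of a structure only the changing bonds, and which of them have an atom in common, decide on membership; 10 non-hydrogen atoms is the largest member's size. C1 also bears one hydrogen. The diazenyl group is two nitrogens joined by a double bond, with a hydrogen on the outer nitrogen and the inner nitrogen bonded to C1. O3 is the hydroxyl oxygen and H3 is its hydrogen. C7 is the methylene carbon of the ethyl group: it bears two hydrogens and a methyl group and is joined to C1 by a single bond. The H3-O3 bond breaks and the new C7-H3 bond forms. In the same step the C7-C1 bond breaks and the C1-O3 bond rises to a double bond. At the saddle point the reacting atoms C1, O3, H3 and C7 form a ring of four atoms. The one molecule gives two products. The first is ethane, with three hydrogens and a methyl group on C7. The other has a formyl group on the diazenyl group, with C1 as its carbon and O3 as its oxygen. In this class one molecule passes through the saddle point; its barriers here are measured from the minimum at the reactant end of the path, at B3LYP-D3(BJ)/def2-SVP, gas phase, on that level's own geometries and harmonic frequencies. Zero-point energy is what a molecule's vibrations keep at absolute zero; a barrier takes in its change from starting point to saddle point. This step's barrier goes from 89.6 kcal/mol in electronic energy to 83.8 kcal/mol with zero-point energy: by -5.8 kcal/mol. 191 steps counted for the class: a median correction of -4.9 kcal/mol, four in five between -5.7 kcal/mol and -3.9 kcal/mol; this step's correction lies under that range. With only the electronic barrier of a further step in hand: take off 4.9 kcal/mol, keep 1.0 kcal/mol as margin; at least four of five counted steps lay inside. What the median correction gives here, 84.7 kcal/mol, misses the computed 83.8 kcal/mol by 0.9 kcal/mol: inside the margin; the margin is the longer of that range's two sides from the median, so a step beyond the end nearer the median can still lie inside it.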